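`CC(C)[S@@:7](=[O:5])[S:9][CH2:4]C1CCCC1`

Take the structures as drawn, and ask what sits where. S7 carries an isopropyl group, the oxygen O5 and the sulfur S9. S9 is joined to C4, a carbon that bears a cyclopentyl ring and two hydrogens, one of them H4. Written out, the reaction runs `CC(C)[S@@:7](=[O:5])[S:9][CH2:4]C1CCCC1>>CC(C)[S:7][OH:5].C1CCC([CH:4]=[S:9])C1`.

The step drawn here, read from left to right, is a syn elimination of a thiosulfinate over five centres, giving a thiocarbonyl compound and a sulfenic acid.

What has to happen to the bonds? The H4-O5 bond forms, the H4-C4 bond breaks and the S9-S7 bond breaks. C4-S9 rises to a double bond and S7-O5 drops to a single bond. Which atoms take part? O5, S7, S9, C4 and H4 make up a ring of five atoms at the transition state.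

What would you forecast with only these drawings in hand? The forecaster reasoned that a weak sulfur-sulfur bond should make the step easier. The forecaster judged the new carbon-sulfur pi bond to be poor compensation for the bonds lost, and it expected an uphill reaction.

How high is the barrier, then? Fix the convention now: unless the sentence names something else, read every energy as electronic energy at ωB97M-V/def2-TZVP on geometries from B3LYP-D3(BJ)/def2-SVP in the gas phase and every barrier as measured from the reactant at its lowest located minimum. The calculation gives a 26.2 kcal/mol barrier in electronic energy above the reactant at its lowest located minimum at ωB97M-V/def2-TZVP//B3LYP-D3(BJ)/def2-SVP in the gas phase. On the height of this climb, the blind forecast of 28.0 kcal/mol for the barrier in electronic energy above the reactant at its lowest located minimum at ωB97M-V/def2-TZVP//B3LYP-D3(BJ)/def2-SVP in the gas phase proved 1.8 kcal/mol too high, which counts as a hit.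

Which number do you quote when you say "the barrier", though? Walk along the kinds of energy, one at a time. Zero-point energy comes next, with a 22.4 kcal/mol barrier in electronic energy with zero-point energy above the reactant at its lowest located minimum at ωB97M-V/def2-TZVP//B3LYP-D3(BJ)/def2-SVP in the gas phase. Enthalpy brings a 22.3 kcal/mol barrier in enthalpy above the reactant at its lowest located minimum at ωB97M-V/def2-TZVP//B3LYP-D3(BJ)/def2-SVP in the gas phase.

What is the free energy of activation? It is the climb to the transition state once thermal and entropy terms at a given temperature are counted in.

Harmonic treatment of every mode yields a 22.5 kcal/mol barrier in free energy (harmonic, 1 atm) above the reactant at its lowest located minimum at ωB97M-V/def2-TZVP//B3LYP-D3(BJ)/def2-SVP in the gas phase. Low modes handled after Grimme yield a 22.5 kcal/mol barrier in free energy (low modes after Grimme, 1 atm) above the reactant at its lowest located minimum at ωB97M-V/def2-TZVP//B3LYP-D3(BJ)/def2-SVP in the gas phase.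

What about the standard state? The harmonic route stands at a 22.5 kcal/mol barrier in free energy (harmonic, 1 M) above the reactant at its lowest located minimum at ωB97M-V/def2-TZVP//B3LYP-D3(BJ)/def2-SVP in the gas phase. The Grimme route stands at a 22.5 kcal/mol barrier in free energy (low modes after Grimme, 1 M) above the reactant at its lowest located minimum at ωB97M-V/def2-TZVP//B3LYP-D3(BJ)/def2-SVP in the gas phase.

Where does the step lead? The calculation reports a reaction energy of 15.9 kcal/mol in electronic energy between the minima at the two ends of the path at ωB97M-V/def2-TZVP//B3LYP-D3(BJ)/def2-SVP in the gas phase. Beside it stands a reaction energy of 8.1 kcal/mol in electronic energy between the minima at the two ends of the path at B3LYP-D3(BJ)/def2-SVP in the gas phase. Then comes a reaction energy of 20.5 kcal/mol in electronic energy between the separate, relaxed molecules of the two sides at ωB97M-V/def2-TZVP//B3LYP-D3(BJ)/def2-SVP in the gas phase. The blind forecast of 14.0 kcal/mol for the reaction energy in electronic energy between the separate, relaxed molecules of the two sides at ωB97M-V/def2-TZVP//B3LYP-D3(BJ)/def2-SVP in the gas phase proved 6.5 kcal/mol too low.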